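Bonds to make and break in `C[C:7](C)=[C:1]=O.FC(F)(F)C=[C:4]=[O:6]>>C[C:7]1(C)[C:1](=O)[O:6]/[C:4]1=C\C(F)(F)F`: C7-C4 forms and C1-O6 forms, no bond breaks outright, and C7-C1 and C4-O6 each drop to a single bond.

Reading the partners carefully, since the labels are easy to mix up. The ketene on the left is `C[C:7](C)=[C:1]=O`: C7 carries the two methyl groups and is double-bonded to C1, and C1 is double-bonded to an oxygen with no label. The one on the right is `[O:6]=[C:4]=CC(F)(F)F`, a ketene again: C4 is its central carbon, O6 is its oxygen, and the other end of the unit is a carbon bearing one hydrogen and the trifluoromethyl group.

So both molecules bring the same cumulated carbon-carbon-oxygen unit, but they use it in different ways. In the dimethyl partner the reacting double bond is the carbon-carbon one, C7-C1, and the oxygen on C1 is a spectator that stays a carbonyl oxygen. In the trifluoromethyl partner the reacting double bond is the carbon-oxygen one, C4-O6, and the carbon-carbon double bond at C4 stays double.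

Now walk round the product, `C[C:7]1(C)[C:1](=O)[O:6]/[C:4]1=C\C(F)(F)F`: C7 to C1, C1 to O6, O6 to C4, C4 back to C7. That makes four atoms, so a four-membered ring closes. In this ring C7 is a quaternary carbon holding both methyl groups, C1 is the lactone carbonyl carbon, O6 is the ring oxygen, and C4 carries the exocyclic double bond to the carbon with the trifluoromethyl group. Two molecules go in and one comes out.

What remains is the height of the saddle point connecting the pair to this ring.

Each number in a solvent rests on single points at the gas-phase geometries, in electronic energy at B3LYP-D3(BJ)/def2-SVP, and is set against the gas phase; the barrier is counted from the complex of the two partners; up to 0.5 kcal/mol counts as about the same.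

For this step the calculation finds a barrier of 18.1 kcal/mol in the gas phase.

Acetonitrile lowers the barrier by 9.4 kcal/mol in the conductor-like model and lowers it by 9.4 kcal/mol in SMD.

Toluene lowers the barrier by 5.0 kcal/mol in the conductor-like model and lowers it by 4.3 kcal/mol in SMD.

In the conductor-like model the barrier comes out 4.4 kcal/mol lower in acetonitrile than in toluene.

The charges are IAO charges.

The labelled atoms are C7 and C1 of the dimethyl ketene and C4 and O6 of the trifluoromethyl ketene, and at them C7-C4 and C1-O6 form while C7-C1 and C4-O6 each drop to a single bond.

Signs aside, the labelled atoms bear 0.16 e more charge at the transition state than at the reactant end of the path.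

Of every 100 steps computed alike whose labelled atoms bear over 0.10 e more charge, signs aside, at the transition state, acetonitrile in the conductor-like model lowers the barrier in 64, leaves it about the same in 20 and raises it in 16: this step is one of the 64 with the lower barrier; in SMD acetonitrile lowers this step's barrier.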